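The tert-butyl member is `CC(C)/[CH:9]=[S+:1]/[O-:7].CC(C)(C)[C:8]#[CH:5]>>CC(C)[C@H:9]1[S:1][O:7][CH:5]=[C:8]1C(C)(C)C`, and the 4-pyridyl member is `CC(C)/[CH:9]=[S+:1]/[O-:7].c1cc([C:8]#[CH:5])ccn1>>CC(C)[C@H:9]1[S:1][O:7][CH:5]=[C:8]1c1ccncc1`. Each of the two reactions drawn here, read from left to right, is a 1,3-dipolar cycloaddition of a sulfine (a thiocarbonyl oxide) to an alkyne.

One group alone separates the two drawings: the substituent on C8 of the alkyne is a tert-butyl group in the tert-butyl member and a 4-pyridyl group in the 4-pyridyl member. The tert-butyl group is joined to C8 through its central carbon, which bears three methyl groups; the 4-pyridyl group is joined through the ring carbon opposite the ring nitrogen. The other alkyne carbon, C5, carries a hydrogen. The sulfine is common to both members: C9 carries an isopropyl group and a hydrogen and is doubly bonded to S1, and S1, drawn with a positive formal charge, is singly bonded to O7, drawn with a negative one. In both members two bonds form, C9-C8 and O7-C5, and no bond breaks as drawn. C9-S1 drops to a single bond, and C8-C5 drops to a double bond. The changed group sits on a reacting atom, C8, which gains the bond to C9. Each product is a neutral five-membered ring of C9, S1, O7, C5 and C8, with the varied group on C8 and C9 drawn as a stereocentre.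

The two barriers have one kind of zero: the separated molecules; all barriers here are electronic energies from one level, B3LYP-D3(BJ)/def2-SVP; the geometries come from the gas phase for both media; two barriers that lie 1.0 kcal/mol or less apart count as too close to call. For the tert-butyl member the barrier in the gas phase is 14.9 kcal/mol, for the 4-pyridyl member it is 8.4 kcal/mol; the gap is 6.5 kcal/mol, and the lower barrier is the 4-pyridyl member's. In a conductor-like polarizable continuum model of acetonitrile one finds a barrier of 18.0 kcal/mol for the tert-butyl member and of 11.6 kcal/mol for the 4-pyridyl member: the 4-pyridyl member has the lower one, by 6.4 kcal/mol. Between the gas phase and the conductor-like model of acetonitrile the two barriers move by +3.1 kcal/mol (the tert-butyl member) and +3.2 kcal/mol (the 4-pyridyl member); taken as the 4-pyridyl member's barrier less the tert-butyl member's, the gap is -6.5 kcal/mol in the gas phase and -6.4 kcal/mol in the conductor-like model of acetonitrile, a move of 0.1 kcal/mol. Over 562 counted pairs, made of 457 reactions of this class, the sizes of the moves have these medians: 3.0 kcal/mol for a barrier, 0.4 kcal/mol for a gap; for eight of ten gaps the move is 1.0 kcal/mol or less; where the gap is called in the gas phase, in 276 pairs, the order holds in the conductor-like model of acetonitrile in 221, turns in 1 and is too close to call in 54; this pair is among those counted. Turning to a further pair of the class, what the gap is in the gas phase serves as the estimate in the conductor-like model of acetonitrile, and 1.0 kcal/mol is what eight of ten keep within; the barriers themselves move at least twice as far: 3.0 kcal/mol in the median against 0.4 kcal/mol; how true the continuum model is lies outside these numbers. Here the gap moves by 0.1 kcal/mol and so lies within the 1.0 kcal/mol that eight of ten keep; the 4-pyridyl member has the lower barrier in the gas phase and in the conductor-like model of acetonitrile alike: the order holds.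

How often such an estimate holds was counted on some computed cases of the class; for further cases it may hold less often.

The def2-SVP basis is too small for the bonds of oxidised sulfur. With the geometries unchanged, a better level, ωB97M-V/def2-TZVP, gives gas-phase barriers of 25.9 kcal/mol for the tert-butyl member and 19.9 kcal/mol for the 4-pyridyl member.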